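On seeing `CCOc1ccc2c(c1)c(-c1ccc[nH]c1=O)c([C:3](=O)[O-:5])n2Cc1ccc(F)cc1F.C=C[CH2:7][Br:2]>>C=C[CH2:7][O:5][C:3](=O)c1c(-c2ccc[nH]c2=O)c2cc(OCC)ccc2n1Cc1ccc(F)cc1F.[Br-:2]`, the forecaster thought that O5 would attack C7 while the bromide left.

The step drawn here, read from left to right, is a displacement of halide from an alkyl halide by a carboxylate.

What do the drawn structures hold? On the left, O5 is a carboxylate oxygen on C3, and the substrate carries its negative charge there. C3 stands on a five-membered ring, on the carbon next to the ring nitrogen. C7 is the methylene carbon of the allyl bromide, and it carries Br2 beside a vinyl group. On the right, O5-C7 is a new bond, C7-Br2 is lost, and the bromide stands alone as an ion.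

How high should the barrier be? The forecaster judged a carboxylate a weak, delocalized attacker. It reasoned that some barrier should remain even in a clearly downhill step. The forecaster thought that bromide was a good leaving group and that a strong carbon-oxygen bond would form. It expected the vinyl group to help by overlapping with the bonds at C7, which would lower the barrier relative to a simple primary bromide.

What should the saddle point look like? The forecaster reasoned that a downhill step should give a transition state somewhat early to central. It expected C7-Br2 to be stretched from its length in the reactant. It expected O5-C7 to be long compared with the product. The forecaster thought that an allylic transition state should have slightly extended bonds.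

What does the calculation say on the height? Here the level is OrbMol v2 in the gas phase, energies are told in electronic energy and a barrier is measured from the complex of the two partners, save where something else is named. The neural network potential OrbMol v2 stands in for ωB97M-V/def2-TZVPD throughout; only one starting conformer was followed. The calculation finds a barrier of 15.8 kcal/mol. The blind forecast of 13.0 kcal/mol for the barrier came out 2.8 kcal/mol too low.

What of C7-Br2, the bond that breaks? The charges are GFN2-xTB charges and the bond orders are of Wiberg's kind from GFN2-xTB, on the potential's geometries. In the computed structures, the two pictures carry C7-Br2 measuring 1.98 Å at the reactant end of the path and C7-Br2 measuring 2.51 Å at the transition state. The forecast of 2.32 Å for C7-Br2 came out 0.19 Å too short. Alongside stands a C7-Br2 bond order of 0.45, and the carboxylate carbon shows a C3-O5 bond order of 1.37.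

And O5-C7, the bond that forms? The optimised structures have O5-C7 measuring 1.44 Å at the product end of the path. Next comes an O5-C7 bond order of 0.31 at the transition state, with O5-C7 measuring 2.03 Å. The forecast of 2.05 Å for O5-C7 came out 0.02 Å too long, which counts as a hit.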